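In `C[C@@H:3]([OH:4])[C@@H:1](O)[CH:6]=[O:9]>>C[CH:3]=[O:4].O/[CH:1]=[CH:6]\[OH:9]`, hydroxyl groups sit on C3 and on C1 of the reactant, and C1 stands next to the aldehyde carbon C6. The class of this step gathers steps that start from one molecule, drawn from two public data sets and recomputed alike, in each of which, as here, a hydrogen-oxygen bond forms, a carbon-carbon bond breaks, a hydrogen-oxygen bond breaks, a carbon-carbon single bond becomes a double bond, a carbon-oxygen single bond becomes a double bond and a carbon-oxygen double bond becomes a single bond. The class takes in which changing bonds share an atom and leaves out all else in a structure; in size the members go up to 10 non-hydrogen atoms. The reactant is a four-carbon dihydroxy aldehyde. C3 also carries a methyl group and one hydrogen; its hydroxyl oxygen is O4, and the hydrogen on that oxygen is H4. C1 also carries one hydrogen, and C6 carries one hydrogen and the carbonyl oxygen O9. C3 and C1 are both stereocentres as drawn. The step turns one molecule into two. C3-C1 breaks, O4-H4 breaks and O9-H4 forms in the same step: H4 passes from the hydroxyl oxygen on C3 to the carbonyl oxygen on C6. C3-O4 rises to a double bond, C1-C6 rises to a double bond and C6-O9 drops to a single bond. At the saddle point the reacting atoms C3, O4, H4, O9, C6 and C1 form a ring of six atoms. One product is acetaldehyde, with C3 as its carbonyl carbon; the other is an enediol in which C1 and C6 each bear one hydrogen and one hydroxyl group. Electronic energies in the gas phase, barriers from the minimum at the reactant end of the path; both levels on geometries from B3LYP-D3(BJ)/def2-SVP. This step's barrier reads 30.4 kcal/mol at B3LYP/def2-SVP and 29.6 kcal/mol at B3LYP-D3(BJ)/def2-SVP, a move by -0.8 kcal/mol. Among the 36 steps of its class computed alike the median move is -0.5 kcal/mol; between -0.8 kcal/mol and 0.0 kcal/mol lie eight of ten: this step lies at the lower edge of that span. The class's median move is small, -0.5 kcal/mol, so it is the allowance that counts; take the barrier at B3LYP/def2-SVP of a next step computed alike and add the median of its class; the barrier at B3LYP-D3(BJ)/def2-SVP should lie within 0.5 kcal/mol of that: of the steps counted, eight of ten or more bear that out. Taken as it is, this step's barrier at B3LYP/def2-SVP misses the one at B3LYP-D3(BJ)/def2-SVP by 0.8 kcal/mol; once the median is added the distance is 0.3 kcal/mol (the sum: 29.9 kcal/mol): within the allowance. This step is one of the 36 steps counted.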